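`C[C:4]1=[CH:3][CH:2]=[CH:8]C1.FC(F)(F)[CH:9]=[O:1]>>C[C@:4]12C[C@H:8]([CH:2]=[CH:3]1)[C@H:9](C(F)(F)F)[O:1]2`

`C[C:4]1=[CH:3][CH:2]=[CH:8]C1.C[CH:9]=[O:1]>>C[C@@:4]12C[C@@H:8]([CH:2]=[CH:3]1)[C@@H:9](C)[O:1]2`

As drawn, from left to right, either reaction is a hetero-Diels-Alder reaction of a diene with a heterodienophile.

The two reactions differ at a single position, the group on C9, an atom that gains a bond: the trifluoromethyl member carries a trifluoromethyl group there, the methyl member a methyl group. The diene is the same molecule in both, methylcyclopentadiene: a five-membered carbon ring with the double bonds C3-C4 and C8-C2, a methyl group on C4, and a methylene carbon that links C4 to C8. The heterodienophile is an aldehyde, trifluoroacetaldehyde in the trifluoromethyl member and acetaldehyde in the methyl member. Its carbonyl group is C9-O1, and C9 also bears one hydrogen. In each reaction two bonds form, C8-C9 and C4-O1, which join the diene termini to the carbonyl carbon and the carbonyl oxygen. No bond breaks. C9-O1, C3-C4 and C8-C2 each drop to a single bond, and C2-C3 rises to a double bond. Each product is a bicyclic ether with C4 and C8 as bridgeheads. Three bridges connect them: the methylene carbon, the pair C2 and C3, and the pair C9 and O1. The methyl group on C4 stays at its bridgehead.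

No lower barrier is named where the two lie within 1.0 kcal/mol; the numbers compared are electronic energies in the gas phase; the energies at both levels rest on the geometries optimised at B3LYP-D3(BJ)/def2-SVP; either member's barrier starts from the separated molecules. The trifluoromethyl member's barrier stands at 7.5 kcal/mol and the methyl member's at 19.1 kcal/mol at M06-2X/def2-TZVP; the gap is 11.6 kcal/mol, and the lower barrier is the trifluoromethyl member's. For the trifluoromethyl member the barrier at ωB97M-V/def2-TZVP is 6.8 kcal/mol, for the methyl member it is 18.3 kcal/mol: the trifluoromethyl member has the lower barrier, by 11.5 kcal/mol. Set against M06-2X/def2-TZVP, ωB97M-V/def2-TZVP moves the trifluoromethyl member's barrier by -0.7 kcal/mol and the methyl member's by -0.8 kcal/mol: the gap (the methyl member's barrier less the trifluoromethyl member's) goes from +11.6 kcal/mol to +11.5 kcal/mol and so moves by 0.1 kcal/mol. For the 527 pairs counted in this class, which 530 reactions make up, a single barrier moves by a median of 0.5 kcal/mol, the gap of a pair by a median of 0.2 kcal/mol, signs left aside; eight of ten gaps stay within 0.4 kcal/mol; the order that is called at M06-2X/def2-TZVP, in 379 pairs, stands at ωB97M-V/def2-TZVP in 361, is turned round in none and is too close to call in 18; this pair is among those counted. For a further pair of this class, the gap at ωB97M-V/def2-TZVP is estimated as the gap at M06-2X/def2-TZVP, plus or minus 0.4 kcal/mol in eight cases of ten; the barriers themselves move at least twice as far: 0.5 kcal/mol in the median against 0.2 kcal/mol; these numbers leave aside how near either level comes to the truth. Here the gap moves by 0.1 kcal/mol, which is within the allowance of 0.4 kcal/mol; the trifluoromethyl member has the lower barrier at M06-2X/def2-TZVP and at ωB97M-V/def2-TZVP alike: the order holds.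

How often such an estimate holds was counted on some computed cases of the class; for further cases it may hold less often.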